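`C[C:2](C)=[N+:8]=[N-:5].Fc1cccc(C[C:9]#[CH:1])c1`

Two bonds have to be made in this reaction, C2-C9 and N5-C1: `C[C:2](C)=[N+:8]=[N-:5].Fc1cccc(C[C:9]#[CH:1])c1>>C[C:2]1(C)[N:8]=[N:5][CH:1]=[C:9]1Cc1cccc(F)c1`. No bond is broken outright in the drawing. In the diazo compound `C[C:2](C)=[N+:8]=[N-:5]`, C2 carries two methyl groups and a double bond to N8, and N8 is doubly bonded to the terminal nitrogen N5, with a formal plus charge on N8 and a formal minus charge on N5. In the alkyne `[CH:1]#[C:9]Cc1cccc(F)c1`, C9 and C1 are the two carbons of the triple bond: C1 is the terminal carbon with its hydrogen, and C9 carries a methylene group that links it to a benzene ring with fluorine in the meta position. In the product `C[C:2]1(C)[N:8]=[N:5][CH:1]=[C:9]1Cc1cccc(F)c1`, the ring has five atoms, C2, N8, N5, C1 and C9. C2 keeps both methyl groups, the methylene group stays on C9, and C1 keeps its hydrogen. C2-N8 drops to a single bond, and C9-C1, triple in the alkyne, is drawn double in the ring. N8-N5 is drawn double on both sides of the arrow, and the formal charges are gone. As drawn, from left to right, this step is a 1,3-dipolar cycloaddition of a diazo compound to an alkyne.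

The structures leave open where the transition state lies, how high it stands and how far the forming bonds have come there. For all that comes next, unless something else is named, an energy here is an electronic energy at B3LYP-D3(BJ)/def2-SVP in the gas phase and a barrier is counted from the complex of the two partners. The bond orders are of Wiberg's kind, in the IAO basis.

The atoms to watch are the pairs C2 and C9, N5 and C1: the point at 26% of the stretch of the path in which the bonds change has an electronic energy at B3LYP-D3(BJ)/def2-SVP in the gas phase of 17.3 kcal/mol above the complex of the two partners, with 2.41 Å for C2-C9 (bond order 0.19), 2.34 Å for N5-C1 (0.20). Where does the transition state lie? The transition state comes at 33% of the stretch of the path in which the bonds change. How high is that saddle point? The calculation gives an 18.0 kcal/mol barrier above the complex of the two partners, in electronic energy at B3LYP-D3(BJ)/def2-SVP in the gas phase, and beside it stands a 19.2 kcal/mol barrier above the complex of the two partners, in electronic energy at ωB97M-V/def2-TZVP//B3LYP-D3(BJ)/def2-SVP in the gas phase. Is this transition state early or late? At the transition state the two forming bonds stand, on average, at 26% of their change in bond order; under 40% counts as early and over 60% as late, so it is early; the per cent of the stretch measures something else, the place on the way. The path has a single stage.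

On the other side of the saddle point, C2, C9, N5 and C1 are again the atoms to read: the point at 74% of the stretch of the path in which the bonds change has an electronic energy at B3LYP-D3(BJ)/def2-SVP in the gas phase of 12.1 kcal/mol below the complex of the two partners, with 1.82 Å for C2-C9 (bond order 0.81), 1.84 Å for N5-C1 (0.79). The point at 74% of that stretch is not the path's end: its energy stands 37.1 kcal/mol above the minimum at the product end of the path. In the calculation, the step has a reaction energy that comes to -49.2 kcal/mol between the minima at the two ends of the path, in electronic energy at B3LYP-D3(BJ)/def2-SVP in the gas phase.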